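`N#CC[C:9]#[N+:5][S-:4].C[C:7]1=[CH:3]CCC1=O>>C[C@:7]12C(=O)CC[C@H:3]1[C:9](CC#N)=[N:5][S:4]2`

`C[C:9]#[N+:5][S-:4].C[C:7]1=[CH:3]CCC1=O>>C[C:9]1=[N:5][S:4][C@@:7]2(C)C(=O)CC[C@@H:3]12`

Taken from left to right as drawn, the one reaction is a 1,3-dipolar cycloaddition of a nitrile sulfide to an alkene and so is the other.

The cyanomethyl member and the methyl member have the same partner on the left-hand side, a five-membered ring ketone whose ring double bond lies between C3 and C7, with C7 next to the carbonyl carbon and carrying a methyl group. Beside it stands the nitrile sulfide: the chain S4, N5, C9, with a triple bond between N5 and C9, a positive charge on N5 and a negative charge on S4. The right-hand side of each reaction is one molecule, with a second five-membered ring built from C3, C7, S4, N5 and C9 and fused to the ketone ring along C3-C7. It has two bonds that the left-hand side lacks: C9-C3 and S4-C7. C3-C7, double on the left, is a single bond on the right, and C9-N5, triple on the left, is a double bond on the right; the formal charges are gone. The one changed group sits on C9, an atom whose bonds change, on both sides of each reaction. In the cyanomethyl member it is a methylene carrying a cyano group, with the cyano group one carbon away from C9; in the methyl member it is a plain methyl group.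

Structures are not part of the comparison: reactants and products are those optimised at B3LYP-D3(BJ)/def2-SVP for both levels; the reaction energies compared are electronic ones, for the gas phase; right-hand side less left-hand side, taken between the separate, relaxed molecules of the two sides: that is either member's reaction energy; two reaction energies within 1.0 kcal/mol of each other are too close to call; otherwise the more negative one is named as the lower. Taken at B3LYP/def2-SVP, the reaction energy is -34.4 kcal/mol in the cyanomethyl member's case and -27.7 kcal/mol in the methyl member's, so that the cyanomethyl member lies 6.7 kcal/mol lower. At B3LYP-D3(BJ)/def2-SVP, -45.8 kcal/mol is computed as the reaction energy of the cyanomethyl member, -38.1 kcal/mol as that of the methyl member; the cyanomethyl member's reaction energy is the lower of the two, by 7.7 kcal/mol. Subtracting the cyanomethyl member's reaction energy from the methyl member's gives the energy of a formal exchange: the methyl member's reaction forwards, the cyanomethyl member's backwards. As the level changes, the cyanomethyl member's reaction energy shifts by -11.4 kcal/mol, the methyl member's by -10.4 kcal/mol: the difference goes from +6.7 kcal/mol to +7.7 kcal/mol, a change of 1.0 kcal/mol. For this class the count runs over 1,131 pairs, which draw on 621 reactions: signs aside, the median is 10.1 kcal/mol for a reaction energy's shift and 0.9 kcal/mol for a difference's change, and 1.9 kcal/mol bounds the change in eight pairs out of ten; 879 pairs can be ranked at B3LYP/def2-SVP, and at B3LYP-D3(BJ)/def2-SVP the ranking is unchanged in 792, reversed in 6 and lost, as too close, in 81; this pair was itself counted. Looking ahead to the next pair of this class, the difference at B3LYP/def2-SVP serves as the estimate at B3LYP-D3(BJ)/def2-SVP, to within 1.9 kcal/mol eight times out of ten; in 792 of the 879 ranked pairs the lower member stays the same; one reaction energy alone shifts by 10.1 kcal/mol in the median, at least double the 0.9 kcal/mol of a difference; the accuracy of either level is not what these counts test. This pair: a change of 1.0 kcal/mol in the difference, within the 1.9 kcal/mol that covers eight pairs in ten; the ranking is the same both times: the cyanomethyl member lies lower at B3LYP/def2-SVP and at B3LYP-D3(BJ)/def2-SVP.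

How often such an estimate holds was counted on some computed cases of the class; for further cases it may hold less often.

B3LYP-D3(BJ)/def2-SVP puts the reaction energies too high: on the same geometries ωB97M-V/def2-TZVP gives -53.6 kcal/mol for the cyanomethyl member and -45.0 kcal/mol for the methyl member.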